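Which bonds have to be made and broken in `C[N+:5]([B-:2](Cl)(Cl)[CH2:1][CH:7]=[CH2:6])=[CH2:8]>>C[N:5]([B:2](Cl)Cl)[CH2:8][CH2:6][CH:7]=[CH2:1]`? C6-C8 has to form and C1-B2 has to break.

As drawn, from left to right, this step is a transfer of the allyl group from boron to the imine carbon within the adduct of an allylborane with an imine, over a ring of six, giving an aminoborane.

What does the reactant carry at its reacting atoms? B2 bears two chlorine atoms and the allyl chain through C1, and it has the formal negative charge. N5 bears a methyl group, is bonded to B2, has the formal positive charge, and is doubly bonded to the methylene carbon C8. The chain ends at C6, a methylene carbon doubly bonded to C7.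

Which other drawn bonds change? C6-C7 drops to a single bond, C7-C1 rises to a double bond, and N5-C8 drops to a single bond.

What is new in the product? C8 now bears C6, C1 is a methylene end, B2 has three neighbours, N5 and the two chlorine atoms, and both formal charges are gone.

Barriers from the reactant at its lowest located minimum, in electronic energy, in the gas phase, on geometries optimised at B3LYP-D3(BJ)/def2-SVP. This step's numbers are for its boat transition state. -2.2 kcal/mol: by so much this step's barrier moves from B3LYP/def2-SVP, 15.3 kcal/mol, to B3LYP-D3(BJ)/def2-SVP, 13.1 kcal/mol. The median move among 192 steps of its class computed alike is -1.5 kcal/mol; the middle eight tenths reach from -2.7 kcal/mol to -0.6 kcal/mol: this step lies inside that span. Take what B3LYP/def2-SVP gives for the barrier of a next step computed alike, add the class's median, and the result estimates the B3LYP-D3(BJ)/def2-SVP barrier within an allowance of 1.2 kcal/mol: in the class itself that held for eight of ten or more of the steps. On this step itself the barrier at B3LYP/def2-SVP lies 2.2 kcal/mol from the one at B3LYP-D3(BJ)/def2-SVP; the median added brings it to 13.8 kcal/mol, 0.7 kcal/mol away: within the allowance. This step is one of the 192 steps counted.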